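`C[C:7](C)=[O+:4][O-:1].C1COC(C[OH:9])O1>>C[C:7](C)([O:4][OH:1])[O:9]CC1OCCO1`

`C[C:7](C)=[O+:4][O-:1].Fc1cccc(C[OH:9])c1>>C[C:7](C)([O:4][OH:1])[O:9]Cc1cccc(F)c1`

The two reactions shown share their class: either one, taken from left to right as drawn, is an addition of the O-H bond of a single water or alcohol molecule across a carbonyl oxide, computed in the gas phase.

Both left-hand sides hold the same carbonyl oxide: C7, with its two methyl groups, is double-bonded to O4, which bears the positive formal charge and is bonded to O1, which bears the negative one. Its partner on the left-hand side is an alcohol in either case, with H9 on O9 and a methylene carbon as the other neighbour of O9. On the right-hand side of each stands a single molecule, in which C7 carries O9 as well as O4, and O1 ends in H9. The right-hand side has two bonds that the left-hand side lacks: C7-O9 forms and O1-H9 forms. O9-H9 breaks, C7-O4 drops to a single bond, and the formal charges on O4 and O1 are gone. The one group that is changed hangs on the methylene carbon. In the 1,3-dioxolan-2-yl member it is a five-membered ring with two oxygen atoms, attached through the ring carbon between them; in the 3-fluorophenyl member it is a benzene ring with fluorine meta to that methylene carbon. On each side the group is bonded to the methylene carbon and that carbon to O9, so one atom stands between the group and O9, and on the right-hand side two atoms stand between the group and C7.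

One definition serves both members: right-hand side less left-hand side, taken between the separate, relaxed molecules of the two sides; two reaction energies within 1.0 kcal/mol of each other are too close to call; otherwise the more negative one is named as the lower; structures are not part of the comparison: reactants and products are those of B3LYP-D3(BJ)/def2-SVP, and so are the harmonic frequencies; the level B3LYP-D3(BJ)/def2-SVP and the gas phase are common to the four reaction energies; free energy is meant at 298.15 K, with each molecule as an ideal gas at 1 atm; both reactions join two molecules into one; the entropy lost with the free motion of two molecules enters only the free energy, with a plus sign.

In electronic energy the 1,3-dioxolan-2-yl member shows a reaction energy of -47.7 kcal/mol, the 3-fluorophenyl member one of -44.0 kcal/mol: the 1,3-dioxolan-2-yl member is lower in reaction energy by 3.7 kcal/mol.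

Taken in free energy, the reaction energy is -30.7 kcal/mol in the 1,3-dioxolan-2-yl member's case and -28.6 kcal/mol in the 3-fluorophenyl member's: a difference of 2.1 kcal/mol, and the 1,3-dioxolan-2-yl member lies lower.

The difference, the 3-fluorophenyl member's reaction energy less the 1,3-dioxolan-2-yl member's, is itself a reaction energy: that of a formal exchange, the 3-fluorophenyl member's reaction run forwards and the 1,3-dioxolan-2-yl member's run backwards.

The shifts from electronic energy to free energy are +17.0 kcal/mol (the 1,3-dioxolan-2-yl member) and +15.4 kcal/mol (the 3-fluorophenyl member): the difference goes from +3.7 kcal/mol to +2.1 kcal/mol, a change of 1.6 kcal/mol.

From 95 reactions of this class 132 pairs were formed and counted: this change of the kind of energy shifts a reaction energy by 15.4 kcal/mol and the difference within a pair by 0.7 kcal/mol, median sizes; in eight pairs out of ten the difference changes by at most 1.6 kcal/mol; 87 pairs can be ranked in electronic energy, and in free energy the ranking is unchanged in 79, reversed in 1 and lost, as too close, in 7; this pair is part of that count.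

Looking ahead to the next pair of this class, the difference in free energy can be put equal to the one in electronic energy, a rule that is off by 1.6 kcal/mol or less eight times out of ten; of the 87 ranked pairs the ranking survives in 79; the 0.7 kcal/mol of a difference compares with 15.4 kcal/mol for a reaction energy on its own: at least double; the counts compare one setting with the other and give no verdict on the harmonic treatment.

Held against that rule, this pair's difference changes by 1.6 kcal/mol, within the rule's 1.6 kcal/mol; in electronic energy as in free energy, the lower reaction energy belongs to the 1,3-dioxolan-2-yl member.

How often such an estimate holds was counted on some computed cases of the class; for further cases it may hold less often.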